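`O=[C:4]=[CH2:2].C[C:6](C)=[C:1]=O>>C[C:6]1(C)[C:4](=O)[CH2:2][C:1]1=O`

`O=[C:4]=[CH:2]Cl.C[C:6](C)=[C:1]=O>>C[C:6]1(C)[C:4](=O)[CH:2](Cl)[C:1]1=O`

One class holds both reactions shown: taken from left to right as drawn, either one is a [2+2] cycloaddition of two ketenes to a cyclobutane-1,3-dione.

The single change between the two structures: one hydrogen on C2 in the hydrogen member is a chloro group in the chloro member. On the left-hand side of the hydrogen member stand ketene, with C2 as its methylene end double-bonded to the carbonyl carbon C4, and dimethylketene, whose carbonyl carbon C1 is double-bonded to C6, the carbon with the two methyl groups. The chloro member has chloroketene in place of ketene. The right-hand side of each member is one molecule, a four-membered ring of C1, C2, C4 and C6, with C1 and C4 as its two carbonyl carbons. The new bonds are C2-C1 and C4-C6. C2-C4 drops to a single bond. C6-C1 drops to a single bond. The chloro group stands directly on C2, an atom whose bonds change, on both sides: on the ketene end at left, and at right on the ring carbon between C1 and C4.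

Reaction energies are ranked with their signs, the more negative being the lower, and not ranked at 1.0 kcal/mol or less apart; neither the kind of energy nor the level changes: each number is an electronic reaction energy at B3LYP-D3(BJ)/def2-SVP; for both members the reaction energy is taken between the separate, relaxed molecules of the two sides, right-hand side less left-hand side; the same structures, those optimised in the gas phase, are used in both media.

In the gas phase the reaction energy of the hydrogen member is -28.7 kcal/mol and that of the chloro member -33.9 kcal/mol; the two differ by 5.2 kcal/mol, with the chloro member the lower.

The reaction energies in a conductor-like polarizable continuum model of toluene are -30.1 kcal/mol (the hydrogen member) and -35.5 kcal/mol (the chloro member): the chloro member is lower in reaction energy by 5.4 kcal/mol.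

On paper, the chloro member's reaction forwards and the hydrogen member's backwards add up to an exchange, whose energy is the chloro member's reaction energy less the hydrogen member's.

The hydrogen member's reaction energy shifts by -1.4 kcal/mol between the gas phase and the conductor-like model of toluene; the chloro member's shifts by -1.6 kcal/mol; with its sign, the difference is -5.2 kcal/mol before and -5.4 kcal/mol after the change, 0.2 kcal/mol apart.

In this class, where 31 pairs of 32 reactions are counted, by size, reaction energies shift by 1.3 kcal/mol in the median and differences change by 0.1 kcal/mol; eight in ten differences change by no more than 0.2 kcal/mol; for the 25 pairs that can be ranked in the gas phase, the ranking in the conductor-like model of toluene is the same in 24, reversed in none and too close to call in 1; this pair is one of the pairs counted for the class.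

If a further pair from the class is to be judged, no correction is applied: the difference in the gas phase is taken over in the conductor-like model of toluene, and eight times out of ten that misses by 0.2 kcal/mol or less; in 24 of the 25 ranked pairs the lower member stays the same; one reaction energy alone shifts by 1.3 kcal/mol in the median, at least double the 0.1 kcal/mol of a difference; whether the continuum model is right in itself, these counts do not say.

Carried over unchanged, this pair's difference would be off by 0.2 kcal/mol, within the 0.2 kcal/mol allowed; and the chloro member keeps the lower reaction energy from the gas phase to the conductor-like model of toluene.

How often such an estimate holds was counted on some computed cases of the class; for further cases it may hold less often.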